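On seeing `CO[Si](/[CH:9]=[CH:3]/[CH2:7][O:8][C:4]#[N:5])(OC)OC` beside `[CH2:7]=[CH:3][C@H:9]([N:5]=[C:4]=[O:8])[Si](OC)(OC)OC`, the forecaster pictured a single shift in which the allyl unit passes from one end of the cyanate group to the other. The drawn structures fix the bookkeeping. O8-C7 breaks. N5-C9 forms. C9 carries the trimethoxysilyl group in both structures. The reacting atoms C9, C3, C7, O8, C4 and N5 make up a ring of six atoms at the transition state.

How high would the barrier be? The forecaster reasoned that shifts of this kind should be easy, since it thought the isocyanate much more stable than the cyanate. It reasoned that the cyclic array would be well set up for reorganising the bonds. The silyl group was expected neither to block nor to speed the shift strongly. The forecaster thought that it might raise the barrier slightly, since C9 would have to bend out of conjugation.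

What would the saddle point look like? The forecaster argued that a strongly energy-releasing step should not have a late transition state. It expected the forming bond to be still long, and it expected the breaking bond to be only moderately stretched. Its guess for the position was central.

The geometry comes before any energy. The bond to be made is N5-C9, and the optimised saddle point has N5-C9 at 2.50 Å at the transition state. At the other end stands N5-C9 at 1.45 Å at the product end of the path. On this distance, the blind forecast of 2.15 Å for N5-C9 at the transition state came out 0.35 Å too short.

Next comes the bond to be given up. The starting minimum has O8-C7 at 1.48 Å at the reactant end of the path, and the saddle point shows O8-C7 at 2.03 Å at the transition state. The forecast of 1.95 Å for O8-C7 came out 0.08 Å too short, which counts as a hit.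

How far have the two bonds come in electronic terms? A convention is needed here: by bond order is meant the Wiberg bond order in the IAO basis, by charge the IAO charge, at B3LYP-D3(BJ)/def2-SVP. The saddle point shows N5-C9 with a bond order of 0.16 at the transition state and O8-C7 with a bond order of 0.34. Counted as progress, N5-C9 has covered 16% of the way to its product bond order, while O8-C7 has covered 59% of the way to its product bond order. As for the sequence, along the path O8-C7 changes before N5-C9, and the path has a single stage.

The rest of the ring can be read in the same way. On the cyanate side the calculation finds C4-O8 with a bond order of 1.52 at the transition state and N5-C4 with a bond order of 2.38. On the allyl side there are C7-C3 with a bond order of 1.39 and C3-C9 with a bond order of 1.57.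

Where does that place the saddle point along the path? In the average, the two forming and breaking bonds have made 38% of their change in bond order on average. Regarding the position, the blind forecast that the transition state would be central does not hold: the saddle point is early.

What remains is the height of the climb. One statement covers the energies: unless something else is named, an energy here is an electronic energy at M06-2X/def2-TZVP on geometries from B3LYP-D3(BJ)/def2-SVP in the gas phase, and a barrier is counted from the minimum at the reactant end of the path. Between the two ends of the path lies a -21.8 kcal/mol reaction energy in electronic energy between the minima at the two ends of the path at M06-2X/def2-TZVP//B3LYP-D3(BJ)/def2-SVP in the gas phase. The climb to the six-atom ring comes out as a barrier of 21.1 kcal/mol in electronic energy above the minimum at the reactant end of the path at M06-2X/def2-TZVP//B3LYP-D3(BJ)/def2-SVP in the gas phase. For this number, the blind forecast of 22.0 kcal/mol for the barrier in electronic energy above the minimum at the reactant end of the path at M06-2X/def2-TZVP//B3LYP-D3(BJ)/def2-SVP in the gas phase came out 0.9 kcal/mol too high, which counts as a hit.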